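The reactant `C[N-:4][N+:2]#[C:3]c1ccc([N+](=O)[O-])cc1` carries a methyl group on N4, the atom with the formal negative charge. Next to it, N2 has the formal positive charge and a triple bond to C3, and C3 bears a phenyl ring with a nitro group. In the partner `[CH:5]#[C:9]Br`, C9 carries the bromine and C5 the hydrogen. The product `C[n:4]1[cH:5][c:9](Br)[c:3](-c2ccc([N+](=O)[O-])cc2)[n:2]1` contains a five-membered ring with two adjacent nitrogen atoms. Two new bonds form in the same step, C3-C9 and N4-C5, so the methyl-bearing nitrogen ends up bonded to the carbon with the hydrogen, and the carbon with the bromine ends up bonded to the carbon with the nitrophenyl group. C3-N2 and C9-C5 are triple bonds as drawn in the reactants and ring bonds in the product. The saddle point of this step and the minima on both sides were optimised at B3LYP-D3(BJ)/def2-SVP, and each further level here is a single point on those geometries. How high is the barrier at the level of the geometries? What does each further level give for the same saddle point, and how far does its number lie from the first? Unless something else is named, an energy here is an electronic energy at B3LYP-D3(BJ)/def2-SVP in the gas phase, and a barrier is counted from the separated molecules. For this step, the calculation gives a 4.1 kcal/mol barrier in electronic energy above the separated molecules at B3LYP-D3(BJ)/def2-SVP in the gas phase. The conversion of the two reactants into the product carries a -116.9 kcal/mol reaction energy in electronic energy between the separate, relaxed molecules of the two sides at B3LYP-D3(BJ)/def2-SVP in the gas phase. Next comes B3LYP/def2-SVP, a level with the same basis set. A single point there yields an 11.8 kcal/mol barrier in electronic energy above the separated molecules at B3LYP/def2-SVP//B3LYP-D3(BJ)/def2-SVP in the gas phase. The same conversion comes out with a -109.0 kcal/mol reaction energy in electronic energy between the separate, relaxed molecules of the two sides at B3LYP/def2-SVP//B3LYP-D3(BJ)/def2-SVP in the gas phase. Going from B3LYP-D3(BJ)/def2-SVP to B3LYP/def2-SVP//B3LYP-D3(BJ)/def2-SVP, in electronic energy in the gas phase, raises the barrier, counted from the separated molecules, by 7.7 kcal/mol. The remaining level has another functional and another basis set. Its single point on the saddle point yields a 9.2 kcal/mol barrier in electronic energy above the separated molecules at M06-2X/def2-TZVP//B3LYP-D3(BJ)/def2-SVP in the gas phase. For the conversion into the product, the calculation has a -114.5 kcal/mol reaction energy in electronic energy between the separate, relaxed molecules of the two sides at M06-2X/def2-TZVP//B3LYP-D3(BJ)/def2-SVP in the gas phase. Going from B3LYP-D3(BJ)/def2-SVP to M06-2X/def2-TZVP//B3LYP-D3(BJ)/def2-SVP, in electronic energy in the gas phase, raises the barrier, counted from the separated molecules, by 5.2 kcal/mol.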